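`CC(=O)OC[C:8]1=[CH:2][C@H:4](C)[S:1](=O)(=O)[CH2:3]1>>CC(=O)OC[C:8](/[CH:2]=[CH:4]/C)=[CH2:3].O=[S:1]=O`

`CC(=O)[C:8]1=[CH:2][C@H:4](C)[S:1](=O)(=O)[CH2:3]1>>CC(=O)[C:8](/[CH:2]=[CH:4]/C)=[CH2:3].O=[S:1]=O`

Taken from left to right as drawn, the one reaction is a cheletropic loss of sulfur dioxide from a 3-sulfolene to a diene and so is the other.

Same in the acetoxymethyl member and the acetyl member: the left-hand side is one molecule, a five-membered ring of S1, C3, C8, C2 and C4, with two oxygens on S1, a methyl on the stereocentre C4, and a double bond between C8 and C2. The right-hand side is two molecules: sulfur dioxide, which holds S1, and an open-chain diene running C3, C8, C2, C4, with C3 as its methylene end and the methyl on C4.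

Bonds gone: C4-S1 breaks and C3-S1 breaks, and the ring is open. Bonds the right-hand side has and the left-hand side lacks: C4-C2 rises to a double bond, drawn trans, and C8-C3 rises to a double bond. C2-C8 drops to a single bond.

Now the one change. The acetoxymethyl member has an acetoxymethyl group on C8, joined through its methylene carbon; the acetyl member has an acetyl group there, joined through its carbonyl carbon. On the left-hand side the group sits directly on C8, an atom whose bonds change, between C3 and C2, with S1 one atom further off through C3. On the right-hand side it sits on C8 again, the inner diene carbon bonded to C3 and C2.

Reaction energies are ranked with their signs, the more negative being the lower, and not ranked at 1.0 kcal/mol or less apart; for both members the reaction energy is taken between the separate, relaxed molecules of the two sides, right-hand side less left-hand side; the structures of reactants and products were optimised once, in the gas phase, and both media use them; the level B3LYP-D3(BJ)/def2-SVP and electronic energy are common to the four reaction energies.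

The reaction energies in the gas phase are 8.8 kcal/mol (the acetoxymethyl member) and 10.8 kcal/mol (the acetyl member); the acetoxymethyl member's reaction energy is the lower of the two, by 2.0 kcal/mol.

In a conductor-like polarizable continuum model of toluene the acetoxymethyl member shows a reaction energy of 10.6 kcal/mol, the acetyl member one of 13.0 kcal/mol; the two differ by 2.4 kcal/mol, with the acetoxymethyl member the lower.

Subtracting the acetoxymethyl member's reaction energy from the acetyl member's gives the energy of a formal exchange: the acetyl member's reaction forwards, the acetoxymethyl member's backwards.

Between the gas phase and the conductor-like model of toluene the shifts in reaction energy are +1.8 kcal/mol for the acetoxymethyl member, +2.2 kcal/mol for the acetyl member; the difference reads +2.0 kcal/mol in the gas phase and +2.4 kcal/mol in the conductor-like model of toluene and so changes by 0.4 kcal/mol.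

For 365 pairs from 285 reactions of the class, a pair's difference changes by a median of 0.2 kcal/mol, against 1.7 kcal/mol for a reaction energy alone, both as sizes; in eight pairs out of ten the change is 0.5 kcal/mol or less; for the 269 pairs that can be ranked in the gas phase, the ranking in the conductor-like model of toluene is the same in 262, reversed in none and too close to call in 7; this pair was itself counted.

Given a further pair from this class, no correction is applied: the difference in the gas phase is taken over in the conductor-like model of toluene, and eight times out of ten that misses by 0.5 kcal/mol or less; of the 269 ranked pairs the ranking survives in 262; for a single reaction energy the median shift is 1.7 kcal/mol, two times the difference's 0.2 kcal/mol or more; the counts compare one setting with the other and give no verdict on the continuum model.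

The rule, applied to this pair, misses by 0.4 kcal/mol, within the 0.5 kcal/mol allowed; and the acetoxymethyl member keeps the lower reaction energy from the gas phase to the conductor-like model of toluene.

How often such an estimate holds was counted on some computed cases of the class; for further cases it may hold less often.

With the geometries unchanged, a better level, ωB97M-V/def2-TZVP, gives gas-phase reaction energies of +17.7 kcal/mol for the acetoxymethyl member and +20.2 kcal/mol for the acetyl member.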